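Notes for later, sulfone ring opening. Reactant first, `O=[S:5]1(=O)[CH2:9][CH:7]=[CH:1][CH:6]=[C:4](Br)[CH2:2]1`: a seven-membered ring in which S5 carries two oxygens and sits between two methylene carbons, C9 and C2. Next to C2 stands C4, which bears the bromine. Next to C9 stands C7, which carries one hydrogen. The ring's drawn double bonds are C7-C1 and C6-C4, and a single bond joins C1 to C6. The whole step as drawn: `O=[S:5]1(=O)[CH2:9][CH:7]=[CH:1][CH:6]=[C:4](Br)[CH2:2]1>>O=[S:5]=O.Br[C:4](/[CH:6]=[CH:1]\[CH:7]=[CH2:9])=[CH2:2]`. As drawn, from left to right, this step is a cheletropic loss of sulfur dioxide from a 2,7-dihydrothiepine 1,1-dioxide to a hexa-1,3,5-triene whose middle double bond is cis along the chain. Two bonds break, C9-S5 and C2-S5, and S5 departs with its two oxygens as sulfur dioxide, `O=S=O`. The open chain is `[CH2:9]=[CH:7]/[CH:1]=[CH:6]\[C:4](=[CH2:2])Br`. In it, C9-C7, C1-C6 and C4-C2 each rise to a double bond, and C7-C1 and C6-C4 each drop to a single bond. C9 and C2 are now the two methylene ends of the chain, with no bond to sulfur. On geometries from B3LYP-D3(BJ)/def2-SVP throughout: electronic energies in the gas phase, with barriers from the reactant at its lowest located minimum. Between B3LYP-D3(BJ)/def2-SVP and ωB97M-V/def2-TZVP this step's barrier moves by +16.6 kcal/mol: from 19.6 kcal/mol to 36.2 kcal/mol. For that change the class's median is +16.9 kcal/mol over 109 steps computed alike; eight of ten lie between +16.1 kcal/mol and +17.3 kcal/mol; this step lies inside that span. The barrier at B3LYP-D3(BJ)/def2-SVP with the class's median added came within 0.8 kcal/mol of the barrier at ωB97M-V/def2-TZVP in eight of ten or more of these steps: allow for as much on a next step of the class. If nothing is added, this step's barrier at B3LYP-D3(BJ)/def2-SVP is 16.6 kcal/mol off the one at ωB97M-V/def2-TZVP; the sum with the median, 36.5 kcal/mol, is 0.3 kcal/mol off, within the allowance. The 109 steps counted include this step.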